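`C[CH:7]=[C:2](O)O.[H]/N=[C:4](/C)[NH2:5]`

Four bonds change in either channel, and two of them are the same in both. C4-N5, the bond between the amidine carbon and its amino group, breaks, and C2-C7 drops to a single bond. The reactants are `C[CH:7]=[C:2](O)O` and `[H]/N=[C:4](/C)[NH2:5]`. C2 bears the two hydroxyl groups, C7 bears a methyl group and a hydrogen.

Where do C4 and N5 go? In channel 2 the bond C4-C2 forms and the bond N5-C7 forms, which gives `[H]/N=[C:4](\C)[C:2](O)(O)[C@@H:7](C)[NH2:5]`. In channel 1 the partners are exchanged: C4-C7 forms and N5-C2 forms, which gives `[H]/N=[C:4](/C)[CH:7](C)[C:2](O)(O)[NH2:5]`. In each case the reacting atoms form a ring of four atoms at the transition state. What is open: how long is each changing bond at the two saddle points, which of them has changed by the greater share, and how high is each barrier?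

What does the saddle point of channel 2 look like? The optimised structure has lengths of 1.80 Å for C4-C2 and 2.06 Å for N5-C7 and 1.53 Å for C4-N5 at the transition state of channel 2. For the two bonds at nitrogen, N5-C7 at the transition state of channel 2, 2.06 Å, is longer than C4-N5, 1.53 Å.

How far have these bonds come? A word on terms: by bond order is meant the Wiberg bond order in the IAO basis, by charge the IAO charge, at B3LYP-D3(BJ)/def2-SVP on the data set's geometries. On the two new bonds, C4-C2 is further along than N5-C7 at the transition state of channel 2. Setting the new carbon-carbon bond beside the breaking one, at the transition state of channel 2, C4-N5 is less advanced than C4-C2.

What does the saddle point of channel 1 look like? Here the calculation finds lengths of 1.72 Å for C4-C7 and 2.00 Å for N5-C2 and 1.58 Å for C4-N5 at the transition state of channel 1. Again for the two bonds at nitrogen, C4-N5 at the transition state of channel 1, 1.58 Å, is shorter than N5-C2, 2.00 Å. On the two new bonds, C4-C7 is further along than N5-C2 at the transition state of channel 1, and at the transition state of channel 1, C4-C7 is further along than C4-N5.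

Where does each saddle point stand between its two sides? By the computed changes, the transition state is central in both channels.

How do the two saddle points differ in the bond that they share? For the breaking bond, C4-N5 at the transition state of channel 1, 1.58 Å, is longer than that bond at the transition state of channel 2, 1.53 Å. On the nitrogen that changes its partner, the charge on N5 at the transition state of channel 1, -0.49 e, is more negative than that at the transition state of channel 2, -0.46 e. The two carbons of the former double bond carry 0.30 e on C2 at the transition state of channel 2 and 0.03 e on C7. In the other channel they carry 0.51 e on C2 at the transition state of channel 1 and -0.21 e on C7.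

Now the energies, and what they mean: the level is B3LYP-D3/TZVP in the gas phase and the energies are given in electronic energy, unless something else is named; a barrier is counted from the separate reactants, each as the data set optimised it on its own. The energies are the RGD1 data set's own, at B3LYP-D3/TZVP; the set assigned each saddle point to its reaction with a trained classifier and reports no path followed from any of them at a DFT level; bond orders and charges are ours, at B3LYP-D3(BJ)/def2-SVP on the data set's geometries.

What do the two products come to? In the calculation, the reaction energy in electronic energy at B3LYP-D3/TZVP in the gas phase (between the molecules of the two sides, each as the data set optimised it on its own) on channel 2, -14.7 kcal/mol, is higher than that on channel 1, -19.3 kcal/mol.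

How high are the two barriers? On the common zero, going from channel 1 to channel 2 raises the barrier in electronic energy at B3LYP-D3/TZVP in the gas phase (above the separate reactants, each as the data set optimised it on its own) by 5.8 kcal/mol, from 53.5 kcal/mol to 59.3 kcal/mol.

Which of the two barriers is the lower one? By these numbers, channel 1 has the lower barrier of the two channels told here.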